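In the step `O=C(c1ccc(-[c:3]2[n:5][s:6][c:8](=O)[o:4]2)o1)C(F)(F)F>>O=C(c1ccc([C:3]#[N+:5][S-:6])o1)C(F)(F)F.O=[C:8]=[O:4]`, a furan ring is bonded through one of its carbons to C3, and the other carbon next to the furan oxygen carries a trifluoroacetyl group.

The step drawn here, read from left to right, is a loss of carbon dioxide from a 1,3,4-oxathiazol-2-one to a nitrile sulfide.

The reactant `O=C(c1ccc(-[c:3]2[n:5][s:6][c:8](=O)[o:4]2)o1)C(F)(F)F` holds, beside the furan, a second five-membered ring, the oxathiazolone ring, with the atoms in the sequence C3, N5, S6, C8, O4. C3 has three neighbours: N5, O4 and the furan carbon. C8 is the carbonyl carbon of this ring; it bears an exocyclic oxygen and is flanked by S6 and O4. N5 and S6 carry no substituent beyond their two ring neighbours.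

Two separate molecules stand on the product side. The first, `O=C(c1ccc([C:3]#[N+:5][S-:6])o1)C(F)(F)F`, is the nitrile sulfide: C3 carries the furan, N5 stands between C3 and S6, and S6 is bonded to N5 alone. The drawing gives N5 a formal positive charge and S6 a formal negative one. The second, `O=[C:8]=[O:4]`, is carbon dioxide, made up of C8, O4 and the exocyclic oxygen of the reactant.

The bonds C3-O4 and S6-C8 break. Each is a bond of the oxathiazolone ring, so that ring is open on the product side. No new pair of atoms is joined. C8-O4 rises to a double bond, and C3-N5 is drawn as a triple bond in the nitrile sulfide.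

Each reaction energy is taken between the separate, relaxed molecules of the two sides; one set of geometries, optimised at B3LYP-D3(BJ)/def2-SVP, serves both levels; the energies are electronic, in the gas phase.

For this step the calculation gives a reaction energy of 12.8 kcal/mol at B3LYP-D3(BJ)/def2-SVP and of 22.5 kcal/mol at ωB97M-V/def2-TZVP; that is a shift of +9.7 kcal/mol.

For this class (261 counted steps), shifts run from +6.1 kcal/mol to +9.0 kcal/mol in eight cases of ten, with a median of +7.5 kcal/mol; this step, one of those counted, lies over that span.

On a further step of the class, add 7.5 kcal/mol to the value at B3LYP-D3(BJ)/def2-SVP, and the result estimates its reaction energy at ωB97M-V/def2-TZVP; the margin is 1.5 kcal/mol (how far the span above reaches from its median); that margin is on the change of level alone.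

On this step: 12.8 kcal/mol plus 7.5 kcal/mol gives 20.3 kcal/mol; the value computed at ωB97M-V/def2-TZVP is 22.5 kcal/mol, a gap of 2.2 kcal/mol, outside the margin.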